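I start with what is drawn. One molecule is `C[C:5]#[N+:1][CH2-:8]`. Its chain runs from C5 through N1 to C8. C5 carries a methyl group. C8 is a bare methylene end with a formal negative charge. N1 sits between them with a formal positive charge. The other molecule is `C[C:2]#[C:6]CC#N`. C2 and C6 are joined by a triple bond. C2 carries a methyl group. C6 carries a cyanomethyl group, with the cyano group one methylene away from the triple bond.

Both ends of the chain must bond to the alkyne carbons. I see two ways to pair them. On path 2, C5-C6 and C8-C2 are the new bonds, and that gives `C[C:5]1=[N:1][CH2:8][C:2](C)=[C:6]1CC#N`. On path 1 the pairing swaps. There C5-C2 and C8-C6 are the new bonds, and that gives `C[C:5]1=[N:1][CH2:8][C:6](CC#N)=[C:2]1C`. Each product holds a ring of five atoms. The triple bonds C2-C6 and C5-N1 become double bonds on both paths. The fork comes down to one question: which alkyne carbon meets which end of the chain?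

Now the blind forecast, made from the structures alone. The forecaster reasoned that the cyano group would drain some electron density from C6 through the methylene. It reasoned that C6 would then be the natural target for C8, which it took for the nucleophilic end, probably wrongly, as in a simple nitrile ylide that end is usually the nitrile carbon, here C5. The forecaster argued that the methyl group would enrich C2 (probably also a mistake, as a methyl pushes π density towards the far carbon, here C6) and that C2 would suit the supposedly electrophilic C5. The forecaster thought that this orbital matching would favour path 1. It thought that the cyanomethyl group would be the larger substituent, and that path 2 would stack it beside the methyl on C5. The forecaster judged that both effects would be small and that the two transition states would lie close together. The forecaster expected that path 1 would have the lower barrier by a small margin.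

The level is ωB97M-V/def2-TZVP//B3LYP-D3(BJ)/def2-SVP in the gas phase, the energies are given in electronic energy and a barrier is counted from the separated molecules, unless something else is named. On the order of the two barriers, the blind forecast that path 1 would have the lower barrier does not hold: the barrier in electronic energy above the separated molecules at ωB97M-V/def2-TZVP//B3LYP-D3(BJ)/def2-SVP in the gas phase on path 1, 8.7 kcal/mol, is higher than that on path 2, 7.3 kcal/mol. The blind forecast of 1.5 kcal/mol for the gap by which path 1 would lie below the other, both barriers taken in electronic energy above the separated molecules at ωB97M-V/def2-TZVP//B3LYP-D3(BJ)/def2-SVP in the gas phase, came out 2.9 kcal/mol too large.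

Now I walk each path to its saddle point. Before I look at how the bonds have come along: bond orders are Wiberg bond orders in the IAO basis, at B3LYP-D3(BJ)/def2-SVP. I start with path 2. C5-C6 at the transition state of path 2, 2.46 Å, and C8-C2, 2.48 Å, are about the same. C8-C2 and C5-C6 are about equally far along at the transition state of path 2. Now I cross to path 1, with the two alkyne carbons swapped. C5-C2 at the transition state of path 1, 2.46 Å, is shorter than C8-C6, 2.53 Å. Progress comes next. C8-C6 and C5-C2 are about equally far along at the transition state of path 1.

I commit to the verdict on the two heights now. Path 2 is favoured over path 1, of the paths computed. In the calculation, the barrier in electronic energy above the separated molecules at ωB97M-V/def2-TZVP//B3LYP-D3(BJ)/def2-SVP in the gas phase of path 2 lies 1.4 kcal/mol below that of path 1.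

Next I ask where on each path the saddle point sits. The transition state is early in both paths. Then I set the two saddle points side by side. The two paths are about the same in the mean share of their change in bond order that the two forming bonds have made and the synchronicity, all at the transition state. I turn to the products. The reaction energy in electronic energy between the separate, relaxed molecules of the two sides at ωB97M-V/def2-TZVP//B3LYP-D3(BJ)/def2-SVP in the gas phase on path 1, -97.1 kcal/mol, and that on path 2, -97.7 kcal/mol, are about the same. One more pair of barriers remains. The barrier in electronic energy above the separated molecules at B3LYP-D3(BJ)/def2-SVP in the gas phase on path 1, 6.1 kcal/mol, is higher than that on path 2, 4.5 kcal/mol.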